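How far along its path does the saddle point of this step lie, and where does that place it among the steps of its class?

The bonds change in a ring of five reacting atoms at the saddle point, and the reaction as drawn names them: `C/[N:1]=[N+:3](\C)[N-:6]c1ccc(F)cc1.[CH:5]#[CH:9]>>C[N:1]1[N:3](C)[N:6](c2ccc(F)cc2)[CH:9]=[CH:5]1`. At the saddle point that ring runs from N1 through N3 and N6 to C9, then through C5 and back to N1. As drawn, from left to right, this step is a 1,3-dipolar cycloaddition of an azimine to an alkyne.

The azimine is `C/[N:1]=[N+:3](\C)[N-:6]c1ccc(F)cc1`, an open chain of three nitrogen atoms in which N3 stands between N1 and N6. Its formal charges sit on two of these atoms: N3 carries the positive charge and N6 the negative one. N1 is neutral and joined to N3 by a double bond. The alkyne is `[CH:5]#[CH:9]`, with C5 and C9 joined by a triple bond.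

Now the groups at the reacting atoms. N1 carries a methyl group, and its neighbour N3 carries a second methyl group. N6 carries a phenyl ring with a fluorine atom at the ring position opposite N6. C5 and C9 each carry one hydrogen atom and no other group. The two ends of the nitrogen chain therefore differ as drawn, one bearing a methyl group and the other the fluorinated phenyl ring, whereas the two alkyne carbons are alike. Swapping the labels C5 and C9 gives the same product.

Two bonds form: N1-C5 and N6-C9. Each joins one end of the nitrogen chain to one alkyne carbon. No bond breaks as drawn. N1-N3 drops to a single bond, and C5-C9 passes from a triple bond to the double bond of the product, `C[N:1]1[CH:5]=[CH:9][N:6](c2ccc(F)cc2)[N:3]1C`. That product carries no formal charges: the positive charge on N3 and the negative charge on N6 are both gone. Its methyl groups remain on N1 and N3, the fluorinated phenyl ring remains on N6, and C5 and C9 each keep their hydrogen atom.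

How far a bond has come means the share that it has made of its change in Wiberg bond order between the path's two ends; energies are electronic, at B3LYP-D3(BJ)/def2-SVP, in the gas phase, counted from the complex of the two partners. The barrier comes to 17.9 kcal/mol, the reaction energy to -44.8 kcal/mol. The saddle point has N1-C5 at 2.03 Å (bond order 0.40) and N6-C9 at 2.24 Å (bond order 0.30). On the mean the two forming bonds have come 32% of their way at the saddle point; the 158 steps of its class computed alike show a median of 30%, eight of ten between 28% and 32%: this step lies at the upper edge of that span, within a point of its end. Up to a reaction energy of -51.5 kcal/mol, their median, these steps make up the more downhill half, with saddle points at a median of 29%; the other half at 30%: within a point of each other: in this class the two halves do not part; this step is of the less downhill half. Its class beside two others computed alike, in the order of their median reaction energies; each gives that median and the median of how far the bonds have come at the saddle points: this step's class, 158 steps: -51.5 kcal/mol, 30%; a transfer of two hydrogens from an amine borane to an imine, 36 steps: -19.1 kcal/mol, 38%; a 1,3-dipolar cycloaddition of nitrous oxide to an alkene, 71 steps: +0.9 kcal/mol, 42%. Within 2 points of the median of this step's class: there lie eight of ten or more of its steps, and so much a next step of the class has to allow for. At the more reliable ωB97M-V/def2-TZVP the median reaction energy for the 1,3-dipolar cycloaddition of nitrous oxide to an alkene would be about -5 kcal/mol in place of +0.9 kcal/mol, so over half of the steps counted for it are downhill, not uphill.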